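Start with what sits on the reacting atoms in `c1cncc(C/[C:6](=[O+:3]/[O-:2])[CH2:4]c2cccnc2)c1`. C6 is the central carbon of the carbonyl oxide. It carries O3, which in turn carries the end oxygen O2, and the drawing puts a formal plus charge on O3 and a formal minus charge on O2. Beside O3, C6 bears two methylene groups, and each of these bears a pyridine ring joined at the position beta to the ring nitrogen. The two arms are identical as drawn. C4 is the methylene carbon of the arm that reacts, so it stands between C6 and a pyridine ring, and H4 is one of its two hydrogens. The whole step as drawn is `c1cncc(C/[C:6](=[O+:3]/[O-:2])[CH2:4]c2cccnc2)c1>>c1cncc(C/[C:6]([O:3][OH:2])=[CH:4]/c2cccnc2)c1`. The step drawn here, read from left to right, is a 1,4-shift of a hydrogen from the syn alkyl group of a carbonyl oxide to its end oxygen. H4 changes partner: the H4-C4 bond breaks and the H4-O2 bond forms. Between these two ends the bonding of the chain shifts as well. C6-O3 drops to a single bond and C4-C6 rises to a double bond. The product, `[OH:2][O:3]/[C:6](=[CH:4]\c1cccnc1)Cc1cccnc1`, is neutral and carries no formal charges. What is new in it is a hydroperoxide group on C6, with the former H4 on O2, and a carbon-carbon double bond between C6 and C4. C4 now bears one hydrogen and its pyridine ring. Barriers from the reactant at its lowest located minimum, in electronic energy, in the gas phase, on geometries optimised at B3LYP-D3(BJ)/def2-SVP. This step's barrier reads 19.7 kcal/mol at M06-2X/def2-TZVP and 19.1 kcal/mol at ωB97M-V/def2-TZVP, a move by -0.6 kcal/mol. Of its class 52 steps are computed alike: for them that move has a median of -1.0 kcal/mol, and eight of ten lie between -1.2 kcal/mol and -0.7 kcal/mol: this step lies over the upper end of that span. What to allow for on a next step of this class computed alike: 0.3 kcal/mol around the barrier at M06-2X/def2-TZVP with the class's median added, as in eight of ten or more of these steps. With nothing added this step's barriers at M06-2X/def2-TZVP and at ωB97M-V/def2-TZVP lie 0.6 kcal/mol apart; the sum with the median, 18.7 kcal/mol, is 0.4 kcal/mol off, outside the allowance. This step belongs to the 52 steps counted.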